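A: Take the reaction as drawn: `O=[C:6]=[C:1](C1CCC1)/[CH:8]=[CH:9]\[CH:2]=[CH2:7]>>O=[C:6]1[CH2:7][CH:2]=[CH:9][CH:8]=[C:1]1C1CCC1`. C1 carries the cyclobutyl group and is bonded to the ketene carbon C6, which holds the oxygen. On its other side C1 is bonded to C8, and a chain runs from there through C9 and C2 to the methylene end C7.

B: What sits on the other chain atoms?

A: One hydrogen each on C8, C9 and C2, and two on C7. C1 and C6 carry no hydrogen. The cyclobutyl group stands on C1, right next to the ketene carbon.

B: And the double bonds along that chain?

A: Counting from the oxygen end, C6-C1, C8-C9 and C2-C7 are double, with the single bonds C1-C8 and C9-C2 between them. The C8-C9 double bond is drawn cis, with C1 and C2 on the same side.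

B: Which two atoms have to bond to give the product?

A: C6 and C7, the two ends of the six-carbon chain. The new bond C6-C7 closes a six-membered ring, and the ring runs C6, C7, C2, C9, C8, C1 and back to C6.

B: Does anything leave, or does a hydrogen shift?

A: Neither. Each carbon keeps the hydrogens it has as drawn, and C7 is a methylene in the ring, next to the carbonyl carbon C6. The carbon-oxygen double bond stands on both sides of the arrow.

B: Does the cyclobutyl ring take part?

A: None of its bonds changes as drawn. Its four carbons remain a four-membered ring, joined to C1 by a single bond.

B: Where are the double bonds of the new ring?

A: At C1-C8 and C9-C2, and C1 now bears the cyclobutyl group as a ring carbon beside the carbonyl.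

B: How high is the barrier to this closure?

A: No structure was relaxed in a solvent: each number there rests on single points at the gas-phase geometries and is set against the gas phase; energies are electronic, at B3LYP-D3(BJ)/def2-SVP, the barrier counted from the minimum at the reactant end of the path; 0.5 kcal/mol or less counts as about the same.

B: The calculation gives this ring closure a barrier of 6.5 kcal/mol in the gas phase.

A: The conductor-like model lowers the barrier by 0.3 kcal/mol in acetonitrile and lowers it by 0.1 kcal/mol in toluene: both count as about the same as in the gas phase.

B: SMD lowers the barrier by 0.4 kcal/mol in acetonitrile and lowers it by 0.4 kcal/mol in toluene: both count as about the same as in the gas phase.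

A: Which of the two continuum models is used, the conductor-like one or SMD, moves the barrier by no more than 0.5 kcal/mol for either solvent.

B: The charges are IAO charges.

A: The labelled atoms are the six chain carbons C6, C1, C8, C9, C2 and C7 as drawn: C6-C7 forms, C1-C8 and C9-C2 rise to double bonds, and C6-C1, C8-C9 and C2-C7 drop to single bonds.

B: Signs aside, the labelled atoms bear about as much charge at the transition state as at the reactant end of the path.

A: Take 100 steps computed alike whose labelled atoms bear about as much charge, signs aside, at the transition state: acetonitrile in the conductor-like model lowers the barrier in 48 of them, leaves it about the same in 35 and raises it in 17; this step is among the 35 with about the same barrier; in SMD acetonitrile leaves this step's barrier about the same.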